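The reactant `[CH3:4][c:6]1[cH:9]o[cH:3][n:7]1` is a five-membered ring holding one oxygen and one nitrogen, N7. Next to N7 sits the ring carbon C6, and C6 carries a methyl group whose carbon is C4. On the other side of N7 stands C3, which is also joined to the ring oxygen. C9, the remaining ring carbon, links C6 to that oxygen. With its labels the reactant reads `o1[cH:3][n:7][c:6]([CH3:4])[cH:9]1`.

Which bonds must change to reach `[CH2:4]=[C:6]1[CH-:9][O+]=[CH:3][NH:7]1`? H4 starts on the methyl carbon and ends on the ring nitrogen: C4-H4 breaks and N7-H4 forms. The methyl carbon becomes an exocyclic methylene end, so C4-C6 rises to a double bond. The product is drawn with a positive formal charge on the oxygen and a negative one on C9. The atoms C4, C6, N7 and H4 make up a ring of four atoms at the transition state.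

What would one expect from these structures alone? The forecaster reasoned that the hydrogen would have to cross a tightly bent four-centre arrangement, and it reasoned that such a transfer should be costly. The forecaster held that the product gives up the stabilisation of the reactant ring and should lie above the reactant. From this it expected a high barrier and a late transition state. The forecaster pictured the departure of the hydrogen from C4 as the leading motion, with the capture by N7 expected to trail. It expected a single saddle point with no intermediate, so the path should run in one stage.

Two conventions are needed to follow the path. For the energies, the level is B3LYP-D3(BJ)/def2-SVP in the gas phase and the energies are given in electronic energy, unless something else is named; a barrier is counted from the minimum at the reactant end of the path. For the bonds, charges are IAO charges and bond orders are Wiberg bond orders in the IAO basis.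

Where does H4 stand near the start of the stretch, and what is the energy there? In the calculation, 8% into the stretch of the path in which the bonds change, the electronic energy at B3LYP-D3(BJ)/def2-SVP in the gas phase stands at 33.0 kcal/mol above the minimum at the reactant end of the path; N7-H4 is 1.74 Å long (bond order 0.06), C4-H4 is 1.21 Å long (0.87).

How high is the top? The calculation gives a barrier of 85.9 kcal/mol in electronic energy above the minimum at the reactant end of the path at B3LYP-D3(BJ)/def2-SVP in the gas phase. A second level on the same geometry gives a barrier of 88.0 kcal/mol in electronic energy above the minimum at the reactant end of the path at ωB97M-V/def2-TZVP//B3LYP-D3(BJ)/def2-SVP in the gas phase. On the height, the blind forecast of 78.0 kcal/mol for the barrier in electronic energy above the minimum at the reactant end of the path at B3LYP-D3(BJ)/def2-SVP in the gas phase came out 7.9 kcal/mol too low.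

Where on the path does that top lie? According to the calculation, the transition state comes at 61% of the stretch of the path in which the bonds change. On the position, the blind forecast that the transition state would be late holds: judged by how far the bond changes have come, the transition state is late.

The next thing to look at is the hydrogen beyond the top, on the product side. There the calculation finds that 72% into the stretch of the path in which the bonds change, the electronic energy at B3LYP-D3(BJ)/def2-SVP in the gas phase stands at 83.9 kcal/mol above the minimum at the reactant end of the path; N7-H4 is 1.09 Å long (bond order 0.69), C4-H4 is 1.93 Å long (0.16).

How do the two bonds to H4 share the stretch? The calculation finds that C4-H4 reaches half of its change at 48% of the stretch of the path in which the bonds change, and that N7-H4 reaches half of its change at 51% of that stretch. On the sequence, the blind forecast that C4-H4 would change before N7-H4 along the path does not hold: along the path C4-H4 and N7-H4 change together.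

Does anything interrupt the passage from the reactant end to the product end? On the shape of the path, the forecast that the path would run in one stage holds: the path has a single stage.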